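Next to the reacting atoms of `CO[CH:4]=[C:7]=O.C1C[CH:6]=[CH:1]O1>>CO[C@H:4]1[C:7](=O)[C@@H:6]2CCO[C@H:1]12` sit a methoxy group, on C4, and the ketene oxygen, on C7, while in the second molecule the ring oxygen stands on C1 and a ring methylene on C6. The step drawn here, read from left to right, is a [2+2] cycloaddition of a ketene with an alkene to a cyclobutanone. In the ketene, C4 carries the methoxy group and one hydrogen and is doubly bonded to C7, which is doubly bonded in turn to its oxygen. The other molecule is a dihydrofuran, a five-membered ring of one oxygen and four carbons, whose one carbon-carbon double bond joins C6 and C1; each of these two carbons carries one hydrogen. Two bonds form, C4-C1 and C7-C6. C4-C7 drops to a single bond, and C6-C1 drops to a single bond. New in the product is a four-membered ring of C4, C7, C6 and C1, fused along C6-C1 to the five-membered ring. C7 is now the carbonyl carbon of that cyclobutanone, and C4 now bears the methoxy group beside its new bond to C1. The geometries come from B3LYP-D3(BJ)/def2-SVP; the barriers, electronic energies in the gas phase, count from the separated molecules. 8.1 kcal/mol at M06-2X/def2-TZVP, 8.5 kcal/mol at ωB97M-V/def2-TZVP: this step's barrier moves by +0.4 kcal/mol between the two. Of its class 76 steps are computed alike: for them that move has a median of 0.0 kcal/mol, and eight of ten lie between -0.5 kcal/mol and +0.5 kcal/mol: this step lies inside that span. The class's median move is small, 0.0 kcal/mol, so it is the allowance that counts; for a next step of this class computed alike, add the class's median to its barrier at M06-2X/def2-TZVP and allow 0.5 kcal/mol either way for the barrier at ωB97M-V/def2-TZVP: the sum lay that near in eight of ten or more of the steps counted. With nothing added this step's barrier at M06-2X/def2-TZVP lies 0.4 kcal/mol from the one at ωB97M-V/def2-TZVP; the class's median brings it to 8.1 kcal/mol, which is 0.4 kcal/mol off: within the allowance. This step belongs to the 76 steps counted.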